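Look first at what surrounds the reacting atoms in `C[S@:9](=O)[O:5][CH2:2][C:1](c1ccc(Br)cc1)=[CH2:7]>>C[S@@:9](=O)([CH2:7][C:1](c1ccc(Br)cc1)=[CH2:2])=[O:5]`. On the left, sulfur S9 carries a methyl group, a doubly bonded oxygen and the singly bonded oxygen O5. O5 is tied to the methylene carbon C2, and C2 to C1. C1 bears a phenyl ring with bromine at the para position and stands in a double bond to the terminal methylene carbon C7. The step drawn here, read from left to right, is a [2,3] rearrangement of an allyl sulfinate to an allyl sulfone. The bond C7-S9 forms, joining the terminal carbon directly to sulfur, and C2-O5 breaks. C7-C1 drops to a single bond, C1-C2 rises to a double bond, and O5-S9 rises to a double bond. At the saddle point the reacting atoms S9, O5, C2, C1 and C7 form a ring of five atoms. The product, `[CH2:2]=[C:1]([CH2:7][S:9](C)(=O)=[O:5])c1ccc(Br)cc1`, is a sulfone whose sulfur bears C7 as a methylene link to C1, with C2 as the terminal methylene carbon. Barriers from the reactant at its lowest located minimum, in electronic energy, in the gas phase, on geometries optimised at B3LYP-D3(BJ)/def2-SVP. From B3LYP-D3(BJ)/def2-SVP to ωB97M-V/def2-TZVP this step's barrier goes from 36.4 kcal/mol to 36.0 kcal/mol: by -0.4 kcal/mol. Among the 38 steps of its class computed alike the median move is +0.7 kcal/mol; between -0.4 kcal/mol and +1.3 kcal/mol lie eight of ten: this step lies at the lower edge of that span. Here the allowance outweighs the class's median move, +0.7 kcal/mol; the barrier at ωB97M-V/def2-TZVP of a next step computed alike is estimated by its barrier at B3LYP-D3(BJ)/def2-SVP with the class's median added, give or take 1.1 kcal/mol: the sum lay that near in eight of ten or more of the steps counted. Left as it stands, this step's 36.4 kcal/mol at B3LYP-D3(BJ)/def2-SVP lies 0.4 kcal/mol from its barrier at ωB97M-V/def2-TZVP; the class's median added gives a sum of 37.1 kcal/mol, 1.1 kcal/mol away: within the allowance; for this one step adding the median widens the miss. This step is itself among the 38 steps counted.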